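The bonds to make and break can be read straight from `C[C:9]#[N+:8][CH-:6][C:4](F)=[CH2:1]>>C[C:9]1=[N:8][CH:6]=[C:4](F)[CH2:1]1`. The step drawn here, read from left to right, is a 1,5-electrocyclisation of a C-vinyl nitrile ylide.

The reacting chain runs C9, N8, C6, C4, C1: five atoms in a row. At one end, C9 carries the methyl group and is joined to N8 by a triple bond. N8 bears the formal positive charge. Next along, C6 bears one hydrogen and the formal negative charge. C4 carries the fluorine and is joined to C6 by a single bond and to C1 by a double bond. C1, at the other end of the chain, is a methylene end with two hydrogens. The reactant is neutral overall, with its two formal charges on the neighbouring atoms N8 and C6.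

The one bond that has to be made is C9-C1, which joins the two ends of the chain. None has to be cut outright: the other changes are changes of bond order. C9-N8 drops to a double bond. C4-C1 drops to a single bond. C6-C4 rises to a double bond. C6-N8 is drawn as a single bond on both sides of the arrow. No atom leaves and no hydrogen moves from one atom to another, so reactant and product are isomers.

What is new in the product is an uncharged five-membered ring of C9, N8, C6, C4 and C1. C1 is now a ring methylene bonded to both C9 and C4, and C9 now has three neighbours: the methyl carbon, N8 and C1.

The geometries come from B3LYP-D3(BJ)/def2-SVP; the barriers, electronic energies in the gas phase, count from the reactant at its lowest located minimum. Between B3LYP-D3(BJ)/def2-SVP and ωB97M-V/def2-TZVP this step's barrier moves by -3.2 kcal/mol: from 15.2 kcal/mol to 12.0 kcal/mol. For that change the class's median is -2.7 kcal/mol over 66 steps computed alike; eight of ten lie between -3.4 kcal/mol and -2.2 kcal/mol; this step lies inside that span. Add the class's median to a barrier at B3LYP-D3(BJ)/def2-SVP: in eight of ten or more of these steps the sum lay within 0.7 kcal/mol of the barrier at ωB97M-V/def2-TZVP; on a next step of the class allow for as much. This step's own sum, 12.5 kcal/mol, misses its barrier at ωB97M-V/def2-TZVP by 0.5 kcal/mol: within the allowance; taken as it is, the barrier at B3LYP-D3(BJ)/def2-SVP misses that at ωB97M-V/def2-TZVP by 3.2 kcal/mol; this step is itself among the 66 steps counted.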